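The forecaster saw the two drawn structures, the list of bonds that change, the level and the medium, and no number of the calculation. The reactant is `CC(C(N)=O)C(N)CO`, with labels `CC([C:4](N)=[O:9])[CH:1]([NH2:7])[CH2:5]O`. The product is `[H]/[N:7]=[CH:1]/C(C)[C:4](N)([OH:9])[CH2:5]O`. Reading the labels, C1 carries the amine nitrogen N7 and the hydroxymethyl carbon C5. The amide carbon C4, with its oxygen O9, sits one saturated, methyl-bearing carbon away from C1. Two bonds form and two bonds break in the step. C1-C5 breaks and C5-C4 forms, so the hydroxymethyl group moves from the amine-bearing carbon to the amide carbon. N7-H7 breaks and O9-H7 forms, so a hydrogen of the amine passes to the amide oxygen. As drawn, C1-N7 rises to a double bond and C4-O9 drops to a single bond, which leaves an imine at C1 and a carbon C4 that bears an amino group, a hydroxyl group and the migrated hydroxymethyl group.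

From these structures the forecaster reasoned that the shift of a carbon group between two carbons should be costly without a cation or a radical to help it. It reasoned further that the amide carbonyl would have to be given up, and that the imine gained at C1 should repay only part of that. The lone pair on N7 was expected to help C5 leave, and the hydrogen arriving on O9 was expected to help C4 accept it. The forecaster concluded that the barrier should nonetheless be very large. For the geometry, the forecaster pictured the migrating carbon roughly midway between its old and its new partner, and it guessed the C5-C4 distance from that. The forecaster judged that the product should lie well above the reactant, so that the transition state should look like the product. On this reasoning the hydrogen was expected to be almost wholly transferred to O9, and the guessed O9-H7 distance was close to that of a finished bond. The position of the transition state was accordingly expected to be late.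

The optimised saddle point has the reacting atoms in a ring of six, and it shows a single imaginary frequency of 564i cm-1. The carbon migration comes up for inspection at the new bond, where the structure has C5-C4 measuring 2.08 Å at the transition state, against C5-C4 measuring 1.54 Å at the product end of the path. The blind forecast of 2.05 Å for C5-C4 at the transition state is 0.03 Å shorter than the calculated value and counts as a hit. The old bond of the migrating carbon stands as C1-C5 measuring 2.49 Å, set against C1-C5 measuring 1.54 Å at the reactant end of the path. At the transition state the migrating carbon thus lies nearer its new partner than its old one, rather than roughly midway as the forecaster pictured. Next comes the hydrogen, for which the saddle point has O9-H7 measuring 1.65 Å at the transition state and N7-H7 measuring 1.06 Å. On that oxygen-hydrogen distance, the forecast of 1.15 Å for O9-H7 is 0.50 Å shorter than the calculated value.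

Distances alone leave open how much bonding each contact carries. For that, by bond order is meant the Wiberg bond order in the IAO basis, by charge the IAO charge, at B3LYP-D3(BJ)/def2-SVP. On the side of the carbon skeleton, C1-C5 has covered 82% of the way to its product bond order at the transition state, and C5-C4 has covered 51% of the way to its product bond order. For the two bonds to hydrogen, O9-H7 has covered 19% of the way to its product bond order, while N7-H7 has covered 21% of the way to its product bond order. Across the two kinds of bond, at the transition state, C1-C5 is further along than N7-H7, and C5-C4 is further along than O9-H7 at the transition state. The sequence is given as well: along the path C1-C5 changes before O9-H7. The motion at the saddle point can be apportioned in the same way: of the stretching of the four forming and breaking bonds in the imaginary mode, C5-C4 makes up 51%. The charges on the migrating carbon are C5 with a charge of -0.04 e at the reactant end of the path and C5 with a charge of -0.22 e at the transition state. Averaging gives the overall place of the saddle point: on average the four forming and breaking bonds stand at 43% of their change in bond order. The blind forecast that the transition state would be late does not hold: the transition state is central.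

There remains the energy. For what comes now, the level is M06-2X/def2-TZVP//B3LYP-D3(BJ)/def2-SVP in the gas phase and the energies are given in electronic energy, unless something else is named; a barrier is counted from the minimum at the reactant end of the path. The two ends of the path are separated by a reaction energy of 22.8 kcal/mol in electronic energy between the minima at the two ends of the path at M06-2X/def2-TZVP//B3LYP-D3(BJ)/def2-SVP in the gas phase. One other functional yields a 79.7 kcal/mol barrier in electronic energy above the minimum at the reactant end of the path at ωB97M-V/def2-TZVP//B3LYP-D3(BJ)/def2-SVP in the gas phase. The climb to the saddle point is an 80.3 kcal/mol barrier in electronic energy above the minimum at the reactant end of the path at M06-2X/def2-TZVP//B3LYP-D3(BJ)/def2-SVP in the gas phase. The blind forecast of 72.0 kcal/mol for the barrier in electronic energy above the minimum at the reactant end of the path at M06-2X/def2-TZVP//B3LYP-D3(BJ)/def2-SVP in the gas phase lies 8.3 kcal/mol under the calculated value.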